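`CC(C)[C:1]1=[C:7](Cl)[CH2:4][N:9]=[N:5][CH2:8]1`

A: Read the drawing first. An isopropyl group sits on C1 and a chlorine on C7, and these two carbons carry the ring double bond. Next to C7 stands the methylene carbon C4, next to C1 the methylene carbon C8. C4 is bonded to N9 and C8 to N5. Here is the step: `CC(C)[C:1]1=[C:7](Cl)[CH2:4][N:9]=[N:5][CH2:8]1>>CC(C)[C:1]([C:7](Cl)=[CH2:4])=[CH2:8].[N:9]#[N:5]`.

B: So neither substituent stands on a carbon that holds a nitrogen?

A: Neither. The chlorine and the isopropyl group sit on the neighbours of those two methylene carbons.

B: What does the drawing demand of the bonds?

A: The ring has six members. N5 and N9 share a double bond. C4-N9 breaks and C8-N5 breaks. C4-C7 rises to a double bond, C1-C8 rises to a double bond, C7-C1 drops to a single bond and N5-N9 rises to a triple bond.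

B: Give it a name.

A: The step drawn here, read from left to right, is a retro-Diels-Alder loss of dinitrogen from a 3,6-dihydropyridazine to a diene.

B: What did the forecaster make of these structures, with no number in hand?

A: The forecaster reasoned that six electrons would move in a pericyclic process, and it expected a single stage with no intermediate.

B: And the place of the transition state?

A: The forecaster reasoned that dinitrogen would be an exceptionally stable product and that the diene would gain conjugation, so the transition state should lie early.

B: The height of the barrier?

A: The forecaster judged this loss of dinitrogen to be facile, so the barrier should be lower than where a hydrocarbon leaves.

B: And the two bonds to nitrogen?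

A: The forecaster thought the chlorine on C7 might stabilise partial radical or anionic character on C4. The isopropyl group on C1 was thought to be a weaker influence on the C8 side. C4-N9 should therefore be the more stretched bond and should change before C8-N5.

B: Then walk me along the path. What do we count from, and what do we call a bond order?

A: What follows is electronic energy at B3LYP-D3(BJ)/def2-SVP in the gas phase wherever nothing else is named, with each barrier counted from the minimum at the reactant end of the path. Bond orders are Wiberg bond orders in the IAO basis and charges are IAO charges.

B: Where do the two carbon-nitrogen bonds stand on the way up?

A: These two bonds are the ones to watch, and at 26% of the stretch of the path in which the bonds change the electronic energy at B3LYP-D3(BJ)/def2-SVP in the gas phase is 10.9 kcal/mol above the minimum at the reactant end of the path, with C4-N9 at 1.81 Å (bond order 0.63), C8-N5 at 1.79 Å (0.64).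

B: How high is the top of the climb?

A: The climb to the saddle point comes out as an 11.2 kcal/mol barrier in electronic energy above the minimum at the reactant end of the path at B3LYP-D3(BJ)/def2-SVP in the gas phase. Alongside it stands a 14.3 kcal/mol barrier in electronic energy above the minimum at the reactant end of the path at ωB97M-V/def2-TZVP//B3LYP-D3(BJ)/def2-SVP in the gas phase. The blind forecast of 27.0 kcal/mol for the barrier in electronic energy above the minimum at the reactant end of the path at B3LYP-D3(BJ)/def2-SVP in the gas phase came out 15.8 kcal/mol too high.

B: Where on the path does that saddle point lie?

A: The transition state comes at 30% of the stretch of the path in which the bonds change. On its place in the reaction, the blind forecast that the transition state would be early does not hold: judged by how far the bond changes have come, the transition state is central.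

B: Do the two carbon-nitrogen bonds go one after the other?

A: Look at the saddle point again: at the transition state, C4-N9 and C8-N5 are about equally far along. Over the whole stretch, C4-N9 reaches half of its change at 36% of the stretch of the path in which the bonds change, and C8-N5 reaches half of its change at 36% of that stretch. The blind forecast that C4-N9 would change before C8-N5 along the path does not hold: along the path C4-N9 and C8-N5 change together.

B: And the shape of the whole path?

A: The forecast that the path would run in one stage holds: the path has a single stage.

B: What remains of the two bonds on the way down?

A: Those two bonds are again the ones to look at: at 98% of the stretch of the path in which the bonds change the electronic energy at B3LYP-D3(BJ)/def2-SVP in the gas phase is 19.5 kcal/mol below the minimum at the reactant end of the path, with C4-N9 at 2.53 Å (bond order 0.05), C8-N5 at 2.52 Å (0.05). At 98% of that stretch the path is not yet at its end: the energy there lies 11.4 kcal/mol above the minimum at the product end of the path. The step as drawn has a -30.9 kcal/mol reaction energy in electronic energy between the minima at the two ends of the path at B3LYP-D3(BJ)/def2-SVP in the gas phase. With the geometries unchanged, a better level, ωB97M-V/def2-TZVP, gives this step a reaction energy of -35.9 kcal/mol.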